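`C[Si](C)(C)[c:3]1c(=O)o[cH:9][cH:8][cH:2]1.[CH:1]#[CH:5]`

The forecaster thought of a cycloaddition at once. It reasoned that the ring would serve as a four-carbon diene with C3 and C9 as its ends, and that acetylene would add across those ends as a two-carbon partner.

I check the drawing before going further. Partner A is `C[Si](C)(C)[c:3]1[cH:2][cH:8][cH:9]oc1=O`, which bears C2, C3, C8 and C9, and partner B is `[CH:1]#[CH:5]`, which bears C1 and C5. The ring has six atoms: C3, C2, C8, C9, the ring oxygen and the carbonyl carbon. C9 stands next to the ring oxygen and bears a hydrogen. C3 stands next to the carbonyl carbon and bears the trimethylsilyl group. C2 and C8 lie between those two ends. C3-C1 forms and C9-C5 forms in the same step. C2-C8 rises to a double bond. C3-C2 and C8-C9 drop to single bonds. The triple bond C1-C5 drops to a double bond. I commit to that reading and move on.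

Now the forecast of the climb. The forecaster argued that the ring would have to give up its delocalization on the way to the transition state. It reasoned that acetylene would bring no electron-withdrawing group to narrow the frontier-orbital gap. It thought the trimethylsilyl group would get in the way of C1 as it came in at C3. The forecaster judged the barrier from these three costs.

Then the forecast of the lengths. The forecaster reasoned that a symmetric acetylene would leave any unevenness to the ring. It mistook C9 for the more nucleophilic end, which in this ring is C3, and expected C9-C5 to be the shorter forming bond. It expected C3-C1 to stay the longer one, with the silyl group and the carbonyl next to C3 as the reasons. The forecaster pictured a central transition state, midway along the path.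

I turn to the calculation and take the geometry first. Along the path the bonds change in one stage. The optimised saddle point has a C3-C1 distance of 2.32 Å at the transition state. The forecast of 2.35 Å for C3-C1 is 0.03 Å longer than the calculated value and counts as a hit. The other new bond has a C9-C5 distance of 2.13 Å. For this bond, the forecast of 2.20 Å for C9-C5 is 0.07 Å longer than the calculated value and counts as a hit. The product has a C3-C1 distance of 1.54 Å at the product end of the path and a C9-C5 distance of 1.52 Å.

Bonding comes next. Bond orders are Wiberg bond orders in the IAO basis and charges are IAO charges, at B3LYP-D3(BJ)/def2-SVP. The two new bonds carry a bond order of 0.30 for C3-C1 at the transition state and a bond order of 0.38 for C9-C5. Inside the ring I read a bond order of 1.47 for C2-C8, a bond order of 1.38 for C3-C2 and a bond order of 1.35 for C8-C9. Between the two acetylene carbons stands a bond order of 2.51 for C1-C5. C3-C1 stands at 31% of its change in bond order, and C9-C5 stands at 39% of its change in bond order. On average the two forming bonds stand at 35% of their change in bond order. The pair comes with a synchronicity of 0.89 at the transition state. On the character of the saddle point, the blind forecast that the transition state would be central does not hold: this is an early transition state.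

Energies remain. What follows is electronic energy at ωB97X-D/def2-SVP on geometries from B3LYP-D3(BJ)/def2-SVP in the gas phase wherever nothing else is named, with each barrier counted from the separated molecules. The overall balance of the step is a reaction energy of -40.7 kcal/mol in electronic energy between the separate, relaxed molecules of the two sides at ωB97X-D/def2-SVP//B3LYP-D3(BJ)/def2-SVP in the gas phase.

What does it cost to bend both molecules into the saddle-point shape? The electronic distortion energy of partner A at B3LYP-D3(BJ)/def2-SVP in the gas phase, 20.7 kcal/mol, is larger than that of partner B, 12.5 kcal/mol. Against those costs stands an electronic interaction energy of -13.8 kcal/mol between the two distorted partners at the transition state at B3LYP-D3(BJ)/def2-SVP in the gas phase. The 20.7 kcal/mol of electronic energy to distort partner A, the 12.5 kcal/mol of electronic energy to distort partner B and the electronic interaction energy of -13.8 kcal/mol between them add up to the barrier of 19.4 kcal/mol in electronic energy above the separated molecules at B3LYP-D3(BJ)/def2-SVP in the gas phase.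

One question is left: how high is the barrier across the methods? On the geometries optimised at B3LYP-D3(BJ)/def2-SVP, the saddle point's and those of the minima on both sides, the barrier in electronic energy above the separated molecules in the gas phase comes to 19.4 kcal/mol at B3LYP-D3(BJ)/def2-SVP, 18.5 kcal/mol at B3LYP-D3(BJ)/6-31G(d), 23.9 kcal/mol at M06-2X/def2-TZVP, 23.7 kcal/mol at ωB97M-V/def2-TZVP and 23.1 kcal/mol at ωB97X-D/def2-SVP. The blind forecast of 30.0 kcal/mol for the barrier in electronic energy above the separated molecules at ωB97X-D/def2-SVP//B3LYP-D3(BJ)/def2-SVP in the gas phase lies 6.9 kcal/mol over the calculated value.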